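`Br[C:7]#[N+:8][O-:3].COc1ccc(C[C:6]#[CH:5])cc1`

The ring in which the bonds change has five atoms, C7, N8, O3, C5 and C6, drawn from the two molecules of `Br[C:7]#[N+:8][O-:3].COc1ccc(C[C:6]#[CH:5])cc1>>COc1ccc(C[c:6]2[c:7](Br)[n:8][o:3][cH:5]2)cc1`. One molecule is a short chain of three atoms: C7 carries a bromine atom and is triple-bonded to N8, and N8 is singly bonded to O3, with a formal positive charge on N8 and a formal negative charge on O3. The ends of this chain are C7 and O3. The other molecule has a carbon-carbon triple bond, C6-C5, at the end of its chain. C5 is the terminal carbon and carries one hydrogen. C6 carries a methylene group, and that methylene joins a benzene ring with a methoxy group on the ring carbon opposite the point of attachment. In the reaction the ends of the three-atom chain bond to the two carbons of the triple bond: C7-C6 forms and O3-C5 forms. C7-N8 drops to a double bond, C6-C5 drops to a double bond, and the formal charges on N8 and O3 are gone. New in the product is a five-membered ring, in which C7 bears the bromine, C6 the methylene group and C5 its hydrogen.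

This reaction's class has a card (the numbers of one class's reactions, counted together), which rests on 47 reactions of our own computing; each is, as drawn, a 1,3-dipolar cycloaddition of a nitrile oxide to an alkyne; without exception they pair a nitrile oxide with a terminal alkyne; where a reaction has more than one path, the card counts the one that bonds the substituted carbon of the alkyne to the carbon end of the dipole. Energies are electronic energies at ωB97M-V/def2-TZVP//B3LYP-D3(BJ)/def2-SVP in the gas phase; a barrier counts from the separated molecules. 14.2 kcal/mol is the card's median barrier, and 10.7 kcal/mol to 16.7 kcal/mol holds eight of ten of its barriers. On its own members, one left out at a time, the card's estimate errs by 1.9 kcal/mol on the mean and stays within two kcal/mol for 66% of them. The estimate for this reaction is 14.4 kcal/mol: the median of the members beside it. Computed for this reaction itself, the barrier is 11.3 kcal/mol. Among the card's barriers this one lies inside the span that holds eight of ten. The estimate missed by 3.1 kcal/mol, too high; that is larger than the card's mean error of 1.9 kcal/mol. At the saddle point, in eight of ten of the card's reactions C7-C6 measures between 2.20 Å and 2.29 Å; the card's estimate is 2.25 Å, the calculated length 2.29 Å; in eight of ten of the card's reactions O3-C5 measures between 2.26 Å and 2.39 Å; the card's estimate is 2.32 Å, the calculated length 2.33 Å.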